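Let us put the whole step on the board: `c1csc([C:3]#[N+:2][O-:7])c1.CS(=O)(=O)[C:5](C)=[CH2:1]>>CS(=O)(=O)[C@:5]1(C)[O:7][N:2]=[C:3](c2cccs2)[CH2:1]1`. We start on the left, with what hangs on the reacting atoms. C3 carries a thiophene ring, attached through the ring carbon next to sulfur, and C3 is bonded to N2, which in turn carries O7. The drawing puts a formal plus on N2 and a formal minus on O7. On the other molecule, C5 bears a methyl group and a methylsulfonyl group, while C1 is a bare methylene end with two hydrogens.

Now the right-hand side. C3-C1 forms and O7-C5 forms, two new bonds, and a five-membered ring closes through O7, N2, C3, C1 and C5. C1-C5 drops to a single bond. C3-N2 is drawn triple on the left and double on the right. C5 ends up as a stereocentre holding the methyl group, the methylsulfonyl group, O7 and C1.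

The step drawn here, read from left to right, is a 1,3-dipolar cycloaddition of a nitrile oxide to an alkene.

Three questions stand on the board. How high is the saddle point between these two sides? Does that height stay put when the energy comes from another level on the same geometries? And where does the step end up?

We fix our terms here: unless something else is named, an energy here is an electronic energy at ωB97M-V/def2-TZVP on geometries from B3LYP-D3(BJ)/def2-SVP in the gas phase and a barrier is counted from the separated molecules. For this saddle point the calculation finds a 10.4 kcal/mol barrier above the separated molecules, in electronic energy at ωB97M-V/def2-TZVP//B3LYP-D3(BJ)/def2-SVP in the gas phase. That number has company on the board: the barrier in electronic energy above the separated molecules in the gas phase, always with the saddle point and the minima on both sides as optimised at B3LYP-D3(BJ)/def2-SVP, comes to 5.3 kcal/mol at B3LYP-D3(BJ)/def2-SVP, 4.1 kcal/mol at B3LYP-D3(BJ)/6-31G(d), 10.9 kcal/mol at ωB97X-D/6-311+G(d,p) and 10.4 kcal/mol at ωB97M-V/def2-TZVP.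

Two of those values can also be written as shifts from the starting level. On one side, in electronic energy in the gas phase, the change from B3LYP-D3(BJ)/def2-SVP to B3LYP-D3(BJ)/6-31G(d)//B3LYP-D3(BJ)/def2-SVP lowers the barrier, counted from the separated molecules, by 1.2 kcal/mol. On the other side, in electronic energy in the gas phase, the change from B3LYP-D3(BJ)/def2-SVP to ωB97X-D/6-311+G(d,p)//B3LYP-D3(BJ)/def2-SVP raises the barrier, counted from the separated molecules, by 5.6 kcal/mol.

Last, the far end of the path. The path shows a reaction energy of -37.0 kcal/mol between the minima at the two ends of the path, in electronic energy at B3LYP-D3(BJ)/def2-SVP in the gas phase. The path has a reaction energy of -45.4 kcal/mol between the minima at the two ends of the path, in electronic energy at ωB97M-V/def2-TZVP//B3LYP-D3(BJ)/def2-SVP in the gas phase.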